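The forecaster thought first of a carbene-like carbon meeting an alkane carbon-hydrogen bond. It reasoned that the hydrogen would go on to the carbonyl oxygen and would stay off the carbene carbon.

What do the drawn structures say? The reactants are ethane, `C[CH3:1]`, and `O[C:3](=[O:6])[C-:5]=[NH2+:7]`. The product is a single molecule, `C[CH2:1][C:5](=[C:3](O)[OH:6])[NH2:7]`. C1-C5 forms, O6-H1 forms, and C1-H1 breaks. The reacting atoms C1, H1, O6, C3 and C5 make a ring of five atoms at the transition state.

How high did the forecaster expect the barrier to be? The forecaster reasoned that the nitrogen lone pair would feed the empty orbital on C5, so that C5 would be a weak electrophile. The forecaster held that ethane would offer a strong, nonpolar bond with nothing to steady a developing charge at C1. It reasoned that the usual electrophilic attack would therefore be disfavoured, and that the five-membered arrangement would demand distortion of both reactants. The ethane bond was expected to give way before the oxygen could take the hydrogen, and the carbonyl group was expected to give up double-bond character. On all this the forecaster expected a barrier above that of an ordinary carbene insertion.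

Where did the forecaster expect the transition state to lie? The forecaster thought that the product would be held down by conjugation, so that the step should release energy. It reasoned that this release would pull the transition state back from the product, while the strong reactant bond would push it the other way. Weighing the two, the forecaster guessed a central transition state. In it C1-H1 should be stretched yet still partly bonded, and C1-C5 should be partly formed.

What does the geometry of the saddle point look like? The calculation gives C1-C5 at 2.02 Å and O6-H1 at 1.36 Å and C1-H1 at 1.30 Å at the transition state.

How far have the bonds changed there? A word on the quantities: the charges are IAO charges and the bond orders are of Wiberg's kind, in the IAO basis, at B3LYP-D3(BJ)/def2-SVP on the data set's geometries. By these bond orders, C1-C5 has made 44% of its change in bond order at the transition state, O6-H1 has made 37% of its change in bond order, and C1-H1 has made 52% of its change in bond order. For the mean, the three forming and breaking bonds have made 45% of their change in bond order on average.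

What of the bonds inside the second reactant? The calculation gives a C3-C5 bond order of 1.41 at the transition state, next to a C3-O6 bond order of 1.35 and a C5-N7 bond order of 1.36.

How are the energies counted? The convention is this: unless something else is named, an energy here is an electronic energy at B3LYP-D3/TZVP in the gas phase, and a barrier is counted from the separate reactants, each as the data set optimised it on its own. The energies are the RGD1 data set's own, at B3LYP-D3/TZVP; the set assigned the saddle point to this reaction with a trained classifier and reports no path followed from it at a DFT level; bond orders and charges are ours, at B3LYP-D3(BJ)/def2-SVP on the data set's geometries.

How high is the barrier? The calculation gives a barrier of 45.1 kcal/mol in electronic energy at B3LYP-D3/TZVP in the gas phase (above the separate reactants, each as the data set optimised it on its own).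

What does the step yield in energy? The calculation gives a reaction energy of -23.0 kcal/mol in electronic energy at B3LYP-D3/TZVP in the gas phase (between the molecules of the two sides, each as the data set optimised it on its own).

And the way back? For that the calculation gives a reverse barrier of 68.1 kcal/mol in electronic energy at B3LYP-D3/TZVP in the gas phase (above the product as the data set optimised it on its own).

Now the verdicts, one at a time. On the barrier: the blind forecast of 40.0 kcal/mol for the barrier in electronic energy at B3LYP-D3/TZVP in the gas phase (above the separate reactants, each as the data set optimised it on its own) came out 5.1 kcal/mol too low.

On the position of the saddle point: the blind forecast that the transition state would be central holds: the saddle point is central.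

On the new carbon-carbon contact: the blind forecast of 2.15 Å for C1-C5 at the transition state came out 0.13 Å too long, which counts as a hit.

On the carbon-hydrogen distance: the forecast of 1.35 Å for C1-H1 came out 0.05 Å too long, which counts as a hit.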